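What happens in this step, and what is its barrier: `C[C:3](C)([S@@+:2](c1cccc(F)c1)[CH2-:7])[CH3:6]>>Fc1cccc([S:2][CH3:7])c1.C[C:3](C)=[CH2:6]`?

The bonds to make and break are these: H6-C7 has to form, while H6-C6 and C3-S2 have to break. The step drawn here, read from left to right, is an alpha',beta elimination of a free sulfonium ylide over five centres, the ylide carbon taking the beta hydrogen, giving an alkene and a sulfide. The reactant `[CH2-:7][S@+:2](c1cccc(F)c1)[C:3](C)(C)[CH3:6]` carries a positive formal charge on S2 and a negative one on C7, the methylene carbon bonded to S2. S2 has three substituents: C7, C3 and a fluorophenyl group with its fluorine meta to the sulfur. C3 is bonded to S2, to C6 and to two methyl groups, making a tert-butyl group on the sulfur, and H6 is one of the three hydrogens on C6. The sulfide `[CH3:7][S:2]c1cccc(F)c1` has a neutral S2 bonded to the fluorophenyl group and to C7, now a methyl carbon with the former H6 as one of its three hydrogens. The alkene `[CH2:6]=[C:3](C)C` is isobutene: C6-C3 rises to a double bond, with C6 as its methylene end. Neither product carries a formal charge.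

The zero of every barrier is the reactant at its lowest located minimum; no structure was relaxed in a solvent model: each such model acts on the gas-phase geometries as they are; all barriers rest on electronic energies from B3LYP-D3(BJ)/def2-SVP. This step has a barrier of 9.4 kcal/mol in the gas phase and one of 10.6 kcal/mol in a conductor-like polarizable continuum model of acetonitrile, a shift of +1.2 kcal/mol with the change of medium. Among the steps counted for the class, 62 in all, the barrier shifts by a median of +1.2 kcal/mol, in eight of ten steps by +0.3 kcal/mol to +2.2 kcal/mol; this step, itself counted, lies within that span. When a further step of the class is taken up, add 1.2 kcal/mol to the value in the gas phase, and the result estimates that step's barrier in the conductor-like model of acetonitrile; the margin on that is 1.0 kcal/mol, the farthest that the span runs from its median; the margin tells how well the one medium's barrier can stand in for the other's, nothing on the continuum model's accuracy; with 1.0 kcal/mol of margin on 1.2 kcal/mol, eight cases of ten share the sign of the shift, while its size runs from +0.3 kcal/mol to +2.2 kcal/mol: which way is settled, how far is not. For the step at hand, 9.4 kcal/mol plus 1.2 kcal/mol gives 10.6 kcal/mol, the very value computed in the conductor-like model of acetonitrile, to the tenth; had nothing been added, 1.2 kcal/mol would lie between the two. On the same geometries the more reliable ωB97M-V/def2-TZVP gives this step a gas-phase barrier of 19.1 kcal/mol.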